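The selenoxide `COC(OC)[CH2:2][CH2:8][Se@:6](C)=[O:4]` has a methylene carbon, C8, joined to selenium, Se6, and a second methylene carbon, C2, right next to it, and C2 carries the acetal carbon with its two methoxy groups. The reaction as drawn is `COC(OC)[CH2:2][CH2:8][Se@:6](C)=[O:4]>>COC(OC)[CH:2]=[CH2:8].C[Se:6][OH:4]`. The step drawn here, read from left to right, is a selenoxide syn elimination.

Se6 holds three groups as drawn: C8, a methyl group and the oxygen O4, which is written with a double bond to selenium, and the drawing marks Se6 as a stereocentre. No atom in the reactant or in either product is drawn with a formal charge. C2 bears two hydrogens, and one of them is called H2 here. Traced along the bonds, the named atoms run H2, C2, C8, Se6, O4. The acetal carbon with its methoxy groups lies outside this run and keeps all its bonds, and the methyl group on selenium stays in place.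

The C2-H2 bond breaks, and H2 moves over to oxygen, where the new H2-O4 bond forms. The C8-Se6 bond breaks in the same step, and this takes selenium off the carbon chain. C2-C8 rises to a double bond, and Se6-O4 drops to a single bond. One molecule goes in and two come out. What is new in `[CH2:8]=[CH:2]C(OC)OC` is the carbon-carbon double bond, with the acetal carbon on C2 and a bare methylene end at C8. What is new in `C[Se:6][OH:4]` is the hydrogen on O4, with selenium now bearing only the methyl group and that oxygen.

Both barriers are electronic energies in the gas phase, counted from the reactant at its lowest located minimum, on geometries from B3LYP-D3(BJ)/def2-SVP. This step's barrier is 19.2 kcal/mol at B3LYP-D3(BJ)/def2-SVP and 25.4 kcal/mol at ωB97M-V/def2-TZVP: it moves by +6.2 kcal/mol. The class's own record, 35 steps computed alike: a median move of +7.7 kcal/mol, eight of ten from +6.2 kcal/mol to +8.5 kcal/mol: this step lies at the lower edge of that span. For a next step of this class computed alike: add the class's median to the barrier at B3LYP-D3(BJ)/def2-SVP and allow for 1.5 kcal/mol: in eight of ten or more of these steps the sum lay that near the barrier at ωB97M-V/def2-TZVP. For this step too the sum came within the allowance: 26.9 kcal/mol, 1.5 kcal/mol from its barrier at ωB97M-V/def2-TZVP; taken as it is, the barrier at B3LYP-D3(BJ)/def2-SVP misses that at ωB97M-V/def2-TZVP by 6.2 kcal/mol; this step is one of the 35 steps counted.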